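Student: Which bonds have to be made and broken in `C/[C:9]([CH3:1])=[CH:2]/[CH:8]=[N:4]/c1cc(F)cc(F)c1>>C[C:9](=[CH2:1])/[CH:2]=[CH:8]\[NH:4]c1cc(F)cc(F)c1`?

Tutor: H1-N4 is the bond to be made, and H1-C1 is the bond to be broken.

The step drawn here, read from left to right, is a [1,5] sigmatropic shift of hydrogen from a methyl group, cis to the imine carbon and facing the lone pair of nitrogen, to the nitrogen of a 1-azadiene, giving a dienamine.

Let us take the two molecules in turn. On the left stands `CC(C)=C/C=N/c1cc(F)cc(F)c1`, an imine with a double bond between C8 and N4 and another double bond between C2 and C9, the two joined through a single bond between C2 and C8. On the right stands the dienamine `[CH2:1]=[C:9](C)/[CH:2]=[CH:8]\[NH:4]c1cc(F)cc(F)c1`. Its nitrogen N4 now holds the former H1, an N-H bond that the left side lacks. C1 starts as a methyl carbon with three hydrogens, H1 among them, and ends as a terminal methylene with two. Along the chain from C1 to N4, every bond changes as drawn: C1-C9 rises to a double bond, C9-C2 drops to a single bond, C2-C8 rises to a double bond, and C8-N4 drops to a single bond. Across C8-N4 on the left, C2 and the aryl ring stand trans. Across C2-C8 on the right, C9 and N4 stand cis. The aryl group on N4 is a phenyl ring with fluorine at both meta positions, and C9 carries a second methyl group.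

In this class one molecule becomes another; for both reaction energies the reactant side's energy is taken off the product side's: a difference between the reactant and the product, each at its lowest located minimum; energies, geometries and harmonic frequencies alike come from B3LYP-D3(BJ)/def2-SVP, gas phase; 298.15 K, every species an ideal gas at 1 atm.

The correction of this step is +1.1 kcal/mol: its reaction energy is 1.2 kcal/mol in electronic energy and 2.3 kcal/mol in free energy.

The number of molecules stays the same, so translation and nearly all rotation carry over: the entropy term alone comes to +0.4 kcal/mol; zero-point energy and thermal enthalpy make up the other +0.7 kcal/mol of the correction.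

For the 14,077 computed steps of whatever class in which one molecule becomes another, the largest with 26 non-hydrogen atoms, the median of the corrections is 0.0 kcal/mol and four in five fall between -1.7 kcal/mol and +2.8 kcal/mol; without a class to go by, the estimate is the electronic reaction energy itself, give or take 2.8 kcal/mol.

In this one class 71 steps are counted: median correction +1.2 kcal/mol, four fifths of them between +0.7 kcal/mol and +2.0 kcal/mol; the step told here stands inside that range.

Knowing the class sharpens the estimate: add 1.2 kcal/mol to the electronic reaction energy of a further step to reach the one in free energy, margin 0.8 kcal/mol, that range's farthest reach from its median; it is the correction's spread that the margin measures: how accurate the reaction energy is at this level is another matter.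

Here the rule by the count of molecules leaves 1.2 kcal/mol as it stands, and the calculation gives 2.3 kcal/mol: a gap of 1.1 kcal/mol, inside that rule's margin of 2.8 kcal/mol.

By the class's median, 1.2 kcal/mol plus 1.2 kcal/mol, the estimate for this step is 2.4 kcal/mol: a gap of 0.1 kcal/mol to the computed 2.3 kcal/mol, inside the class's margin of 0.8 kcal/mol; the nearer estimate is the class's.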